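Drawn out for later: the first reaction is `O=[C:12](O)[CH2:3][O:4][NH2:9]>>[H]/[N:9]=[O+:4]/[CH2-:3].O=[CH:12]O`, and the second reaction is `C#[C:6][CH2:1][O:7][C:10](=O)C(N)=O>>[O:7]=[CH2:1].C#[C:6][C:10](=O)C(N)=O`. How far apart do the barriers of aminooxyacetic acid shedding formic acid and of the propargyl ester shedding formaldehyde lie, in electronic energy and in free energy?

Start with the first reaction, structure by structure. The reactant is aminooxyacetic acid, an open chain with no ring anywhere. At one end sits the carboxyl carbon C12, which bears the carbonyl oxygen and the hydroxyl group. C12 is joined to the methylene carbon C3. C3 is bonded to the oxygen O4, and O4 carries the amino nitrogen N9. H9 is one of the hydrogens on N9. So the heavy-atom chain reads C12, C3, O4, N9. Hydrogens sit in three places in this molecule: on the amino nitrogen, on the methylene carbon and on the hydroxyl oxygen.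

Now across the arrow. N9-H9 breaks and C12-H9 forms, so H9 moves from the nitrogen to the carboxyl carbon. C3-C12 breaks, and that cuts the chain between the methylene carbon and the carboxyl carbon. The carboxyl carbon now carries a hydrogen in place of a carbon neighbour, and with its carbonyl oxygen and hydroxyl group it is formic acid. The remaining piece of the chain keeps N9, O4 and C3 in line. It is drawn with a double bond between nitrogen and oxygen, a positive charge on O4 and a negative charge on C3, and N9 still bears a hydrogen. That pair of opposite formal charges is new: the reactant is drawn with none.

The second reaction has a busier reactant, again an open chain. It is the propargyl ester of an acid that bears a primary amide. The ester carbonyl carbon C10 is bonded to O7, and O7 to the methylene carbon C1. C1 carries the alkyne through its inner carbon C6, and the alkyne ends in a terminal carbon with a hydrogen on it. On its other side C10 is joined directly to the amide carbonyl carbon, which gives two neighbouring carbonyl groups. Hydrogens sit on the terminal alkyne carbon, on C1 and on the amide nitrogen. None of them is labelled, and all stay on their atoms in the drawing.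

Across this arrow, C10-O7 breaks and C1-C6 breaks, while C10-C6 forms. The alkyne thus moves from the methylene carbon to the ester carbonyl carbon. C1-O7 rises to a double bond, and that pair of atoms with its hydrogens leaves as formaldehyde. The other product has the alkyne sitting directly on C10, which keeps its carbonyl oxygen and its link to the amide carbonyl. At the transition state the reacting atoms form a ring of four atoms, these being C1, O7, C10 and C6. Both products are drawn without formal charges.

Where the drawings run alike: each reaction breaks two bonds and forms one, each reactant has a methylene carbon bonded to an oxygen, and in each the methylene carbon gives up a carbon neighbour. A carbonyl carbon picks up the new bond in both. Where they part: the arriving atom is a hydrogen from nitrogen in the first reaction and an alkyne carbon in the second, and the carbonyl carbon gives up a carbon neighbour in the acid but an oxygen neighbour in the ester.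

Setting the acid beside the propargyl ester, one or more of the bonds that form or break in the first reaction end at a hydrogen atom, in the second reaction none does; both start from one molecule and end as more than one; the two are paired because their electronic barriers lie within 5.0 kcal/mol, their heavy atoms within three, they share no molecule and are not of one class. Each barrier is counted from the minimum at the reactant end of the path; all stand at ωB97M-V/def2-TZVP on geometries from B3LYP-D3(BJ)/def2-SVP in the gas phase. Temperature 298.15 K; zero-point and thermal terms from a frequency calculation at B3LYP-D3(BJ)/def2-SVP. For the first reaction, in kcal/mol: 78.3 in electronic energy, 73.9 with zero-point energy, 73.7 as an enthalpy, 74.2 as a free energy (harmonic, 1 atm), 74.0 as a free energy (low modes after Grimme, 1 M). From electronic energy to free energy, the second reaction's barrier in kcal/mol reads 77.6 (electronic energy), 74.4 (zero-point energy added), 74.4 (enthalpy), 74.4 (free energy, harmonic, 1 atm), 74.4 (free energy, low modes after Grimme, 1 M). A move of the standard state from 1 atm to 1 M changes neither free-energy barrier: one species goes in and one saddle point comes out in each reaction. What is left of the last step once the standard state is set aside, about -0.2 in the first reaction and about -0.1 kcal/mol in the second, is the low modes' treatment after Grimme. The two barriers lie within 1.0 kcal/mol of each other at both ends of the series, in electronic energy and in free energy (low modes after Grimme, 1 M). Zero-point energy changes the first reaction's barrier less the second's by -1.2, the step to enthalpy by -0.2, the step to free energy by +0.5 and the last step by -0.2 kcal/mol: -1.1 kcal/mol in all, from +0.7 kcal/mol in electronic energy to -0.4 kcal/mol in free energy (low modes after Grimme, 1 M); a plus raises the first reaction's barrier against the second's. The largest of the four parts is that of zero-point energy; in 81 of every 100 pairs of this kind (a hydrogen at the changing bonds in one reaction alone; both from one molecule to more than one) chosen as this one is, computed alike, in which one step leads at all, the same step leads. Zero-point energy shifts the first reaction's barrier by -4.4 and the second reaction's by -3.2 kcal/mol; the lower of the two steps is the first reaction's.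

N9-H9 sits in the amino group of aminooxyacetic acid, on the nitrogen bonded to O4. Counted off the drawings, the first reaction has five bonds to hydrogen at its start and the second five. Above 2,500 cm-1 the first reaction has five modes in the reactant and four at the saddle point, the second five and five; in both the first count equals the number of bonds to hydrogen atoms; in the first reaction one bond to hydrogen breaks, N9-H9, and one such mode is missing at the saddle point; in the second reaction none breaks and none is missing. The first reaction's zero-point step has -4.8 from the modes above 2,500 cm-1 and +0.4 kcal/mol from all other modes together, the second's -0.7 and -2.5 kcal/mol: the part of the modes above 2,500 cm-1 is the lower in the first reaction. The zero-point step is the lower where a hydrogen is among the atoms whose bonds form or break, as in 82 of 100 pairs of this kind; here every pair of the kind is counted, whichever step leads, and only the two zero-point steps are compared. Stretches of bonds to hydrogen make up the modes above 2,500 cm-1; the first reaction's saddle point has one such stretch fewer than the reactant, that of the bond to hydrogen that breaks, and that stretch's zero-point energy comes off the barrier; the modes above 2,500 cm-1 put 4.1 kcal/mol between the two zero-point steps, and all other modes together close 2.9 kcal/mol of that gap again.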